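In `C[CH2:9][OH:5].C1COC([C:7](C2CC2)=[O:8])O1>>C[CH:9]=[O:5].C1COC([C@H:7](C2CC2)[OH:8])O1`, two bonds have to be made, H9-C7 and H5-O8, and two have to be broken, H9-C9 and O5-H5. The step drawn here, read from left to right, is an uncatalysed transfer of two hydrogens from an alcohol to a carbonyl group. On the left stands the alcohol `C[CH2:9][OH:5]`, whose C9 carries H9 and whose O5 carries H5. Beside it stands the ketone `[O:8]=[C:7](C1CC1)C1OCCO1`, whose carbonyl carbon C7 bears a three-membered carbon ring and a five-membered ring with two oxygens in it. H9 leaves C9 for C7, and H5 leaves O5 for O8. On the right, C9-O5 rises to a double bond in the aldehyde `CC=O`, and C7-O8 drops to a single bond in the alcohol `[OH:8][C@@H:7](C1CC1)C1OCCO1`. Both rings on C7 come through as drawn.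

Before planning anything around this step, I have two plain questions. How high is the pass between the two pairs of molecules? And how far does the answer depend on the level of theory a chemist picks? The saddle point and the minima on both sides were optimised at B3LYP-D3(BJ)/def2-SVP in the gas phase, and every other level here is a single point on those structures. For what comes next, the level is B3LYP-D3(BJ)/def2-SVP in the gas phase, the energies are given in electronic energy and a barrier is counted from the separated molecules, unless something else is named. At the level of the geometry, the calculation finds an 18.6 kcal/mol barrier above the separated molecules, in electronic energy at B3LYP-D3(BJ)/def2-SVP in the gas phase.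

What do the single points give for the pass? The first of them comes to a 25.4 kcal/mol barrier above the separated molecules, in electronic energy at M06-2X/6-31G(d)//B3LYP-D3(BJ)/def2-SVP in the gas phase. Next comes a 21.4 kcal/mol barrier above the separated molecules, in electronic energy at PBE0-D3(BJ)/def2-TZVP//B3LYP-D3(BJ)/def2-SVP in the gas phase. The last one brings a 21.9 kcal/mol barrier above the separated molecules, in electronic energy at ωB97X-D/def2-SVP//B3LYP-D3(BJ)/def2-SVP in the gas phase.

What about the two ends of the step, the separated molecules on the left and those on the right? Here the calculation has a reaction energy that comes to 0.5 kcal/mol between the separate, relaxed molecules of the two sides, in electronic energy at B3LYP-D3(BJ)/def2-SVP in the gas phase. The first single point brings a reaction energy that comes to 0.8 kcal/mol between the separate, relaxed molecules of the two sides, in electronic energy at M06-2X/6-31G(d)//B3LYP-D3(BJ)/def2-SVP in the gas phase. Next comes a reaction energy that comes to 1.2 kcal/mol between the separate, relaxed molecules of the two sides, in electronic energy at PBE0-D3(BJ)/def2-TZVP//B3LYP-D3(BJ)/def2-SVP in the gas phase. The last one gives a reaction energy that comes to 0.1 kcal/mol between the separate, relaxed molecules of the two sides, in electronic energy at ωB97X-D/def2-SVP//B3LYP-D3(BJ)/def2-SVP in the gas phase.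

How far does each single point stand from the level of the geometry, if a chemist reads the pass at one level and then at another? Set against B3LYP-D3(BJ)/def2-SVP, M06-2X/6-31G(d)//B3LYP-D3(BJ)/def2-SVP raises the barrier, counted from the separated molecules, by 6.8 kcal/mol; both barriers are in electronic energy in the gas phase. Next, set against B3LYP-D3(BJ)/def2-SVP, PBE0-D3(BJ)/def2-TZVP//B3LYP-D3(BJ)/def2-SVP raises the barrier, counted from the separated molecules, by 2.8 kcal/mol; both barriers are in electronic energy in the gas phase. Finally, set against B3LYP-D3(BJ)/def2-SVP, ωB97X-D/def2-SVP//B3LYP-D3(BJ)/def2-SVP raises the barrier, counted from the separated molecules, by 3.3 kcal/mol; both barriers are in electronic energy in the gas phase.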